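Look first at the groups around the reacting atoms in `CC(=O)C[CH2:7][C:4](C)(C)[Se@@:2](C)=[O:8]>>CC(=O)C[CH:7]=[C:4](C)C.C[Se:2][OH:8]`. C4 bears two methyl groups, Se2 and C7. Se2 bears a methyl group besides C4, and O8 is drawn with a double bond to it. C7 bears H7, a second hydrogen and a methylene group joined to the ketone carbon.

Which bonds have to change? H7-O8 forms, H7-C7 breaks, C4-Se2 breaks, Se2-O8 drops to a single bond, and C7-C4 rises to a double bond. You end with the alkene `CC(=O)C[CH:7]=[C:4](C)C` and with the second product `C[Se:2][OH:8]`, which carries Se2, O8 and H7.

The step drawn here, read from left to right, is a selenoxide syn elimination.

What would you expect from these structures alone? The forecaster reasoned that O8 should be strongly basic through its polarised bond to selenium, and that the hydrogen transfer should be easy. The forecaster judged that the bond from Se2 to the substituted C4 should be weak. The forecaster expected the emerging trisubstituted alkene to stabilise the developing double bond. The forecaster inferred a figure for the barrier from these points. The forecaster assumed that H7-C7 would be stretched and H7-O8 would still be long at the transition state. It reasoned that H7-C7 would have gone further at that point than H7-O8.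

Now turn to the structures themselves. Where do the breaking bonds start? The reactant has H7-C7 at 1.10 Å at the reactant end of the path and C4-Se2 at 2.08 Å. And at the saddle point? Here the optimised structure has 1.32 Å for H7-O8 and 1.30 Å for H7-C7 and 2.58 Å for C4-Se2 at the transition state.

Take the moving hydrogen next, one bond at a time. The forecast of 1.30 Å for H7-O8 is 0.02 Å shorter than the calculated value and counts as a hit. The forecast of 1.32 Å for H7-C7 is 0.02 Å longer than the calculated value and counts as a hit.

How far has each bond come? The charges are IAO charges and the bond orders are of Wiberg's kind, in the IAO basis, at B3LYP-D3(BJ)/def2-SVP. On that measure, H7-O8 stands at 43% of its change in bond order at the transition state, and H7-C7 stands at 44% of its change in bond order. The blind forecast that H7-C7 would be further along than H7-O8 at the transition state does not hold: at the transition state, H7-C7 and H7-O8 are about equally far along. Along the path H7-C7 and H7-O8 change together.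

What about the bond to selenium? C4-Se2 stands at 50% of its change in bond order at the transition state. And the bond between the two carbons of the alkene? The transition state has C7-C4 with a bond order of 1.28.

Where between reactant and product does this structure lie? The saddle point is central, and the path has a single stage. The three forming and breaking bonds have made 46% of their change in bond order on average at the transition state. For the balance of these changes, the structure has a synchronicity of 0.96 at the transition state.

Only now should you ask about energy. How high is the climb to this structure? What follows is electronic energy at ωB97M-V/def2-TZVP on geometries from B3LYP-D3(BJ)/def2-SVP in the gas phase, with each barrier counted from the minimum at the reactant end of the path, wherever nothing else is named. The step has to pass a barrier that comes to 22.6 kcal/mol in electronic energy above the minimum at the reactant end of the path at ωB97M-V/def2-TZVP//B3LYP-D3(BJ)/def2-SVP in the gas phase. The blind forecast of 19.0 kcal/mol for the barrier in electronic energy above the minimum at the reactant end of the path at ωB97M-V/def2-TZVP//B3LYP-D3(BJ)/def2-SVP in the gas phase lies 3.6 kcal/mol under the calculated value.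

And where does the step end? It closes with a -8.3 kcal/mol reaction energy in electronic energy between the minima at the two ends of the path at ωB97M-V/def2-TZVP//B3LYP-D3(BJ)/def2-SVP in the gas phase.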